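Which groups sit on or next to the reacting atoms in `FC(F)(F)[C:9]#[N+:2][O-:8].COC(=O)C1=CC(=O)[CH:3]=[CH:6]C1=O>>COC(=O)C1=CC(=O)[C@@H:3]2[O:8][N:2]=[C:9](C(F)(F)F)[C@@H:6]2C1=O`? In the nitrile oxide, C9 carries the trifluoromethyl group and stands in a triple bond to N2, and N2 carries O8. As drawn, N2 bears a formal plus charge and O8 a formal minus charge. In the quinone, C3 and C6 are the two ring carbons joined by the unsubstituted double bond, and each carries one hydrogen. Each of them also stands next to a ring carbonyl group. The carbonyl carbon next to C6 is bonded to the ring carbon that bears the methyl ester group. The carbonyl carbon next to C3 is bonded to the other ring carbon of that ester-bearing double bond. The two ends of the reacting double bond are therefore different.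

Which atoms end up joined? The product is `COC(=O)C1=CC(=O)[C@@H:3]2[O:8][N:2]=[C:9](C(F)(F)F)[C@@H:6]2C1=O`. In it, O8 is bonded to C3 and C9 is bonded to C6, and these are the two new bonds.

What becomes of the rest? The six-membered ring survives with both carbonyl groups, and its ester-bearing double bond stands as it does in the reactant. C3 and C6 each keep their hydrogen and become the carbons shared by the six-membered ring and a new five-membered ring. N2 stays bonded to O8 and C9, and the trifluoromethyl group stays on C9.

What shape does the step pass through? One saddle point joins the two sides, and at it the reacting atoms form a ring of five atoms: O8, N2, C9, C6 and C3.

How high is that saddle point?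

Energies are electronic, at B3LYP-D3(BJ)/def2-SVP; the barrier is counted from the complex of the two partners; each number in a solvent rests on single points at the gas-phase geometries and is set against the gas phase; 0.5 kcal/mol or less counts as about the same. The calculation arrives at a barrier of 13.5 kcal/mol in the gas phase for this step.

In the conductor-like model acetonitrile lowers the barrier by 0.1 kcal/mol and toluene leaves it unchanged to the tenth of a kcal/mol: both count as about the same as in the gas phase. In SMD acetonitrile raises the barrier by 0.2 kcal/mol and toluene raises it by 0.6 kcal/mol: the first counts as about the same as in the gas phase. The two continuum models part most for toluene: SMD gives a barrier 0.6 kcal/mol higher than the conductor-like model.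

By charge is meant the IAO charge. The labelled atoms are C9, N2 and O8 of the nitrile oxide and C3 and C6 of the quinone: C9-C6 and O8-C3 form, C9-N2 drops to a double bond, and C6-C3 drops to a single bond. Signs aside, the labelled atoms bear 0.18 e less charge at the transition state than at the reactant end of the path. Of every 100 steps computed alike whose labelled atoms bear over 0.10 e less charge, signs aside, at the transition state, acetonitrile in the conductor-like model lowers the barrier in 31, leaves it about the same in 38 and raises it in 31: this step is one of the 38 with about the same barrier; in SMD acetonitrile leaves this step's barrier about the same.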